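Start with what sits on the reacting atoms. On one side stands difluorocarbene, `[F:6][C:9][F:8]`: C9 carries F6 and F8 and nothing else, two bonds in all, with no formal charge drawn. On the other side stands a terminal alkyne, `CC(C)(c1ccc(Cl)cc1)[C:7]#[CH:2]`. C2 is the open end of the triple bond and carries one hydrogen. C7 is the inner alkyne carbon, and its neighbour is a quaternary carbon bearing two methyl groups and a chlorophenyl ring. The chlorine stands on that benzene ring opposite the point of attachment, and the ring itself is one carbon removed from C7. So the two alkyne carbons are not alike as drawn: one has a hydrogen, the other a carbon with three substituents of its own.

What can these two partners make? The product as drawn is `CC(C)(c1ccc(Cl)cc1)[C:7]1=[CH:2][C@:9]1([F:6])[F:8]`. Reading it atom by atom, C9 is now bonded to both C2 and C7, so the carbene carbon has bridged the two alkyne carbons. The new molecule holds a three-membered ring of carbon atoms with a double bond inside it, a cyclopropene. The hydrogen remains on C2, the quaternary carbon remains on C7, and F6 and F8 both remain on C9, which now has four single bonds. Nothing leaves: every atom of the two partners turns up in the product, and no bond is drawn as broken. The whole change is an addition of one carbon across a triple bond.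

How high is the barrier to that addition?

Energies are electronic, at B3LYP-D3(BJ)/def2-SVP; the barrier is counted from the complex of the two partners; each number in a solvent rests on single points at the gas-phase geometries and is set against the gas phase; 0.5 kcal/mol or less counts as about the same. For this addition of C9 to the alkyne, the calculation finds a barrier of 9.7 kcal/mol in the gas phase. In the conductor-like model acetonitrile raises the barrier by 0.3 kcal/mol and toluene raises it by 0.2 kcal/mol: both count as about the same as in the gas phase. In SMD acetonitrile lowers the barrier by 0.7 kcal/mol and toluene lowers it by 1.0 kcal/mol. The two continuum models part most for toluene: SMD gives a barrier 1.2 kcal/mol lower than the conductor-like model. The charges are IAO charges. The labelled atoms are C9 with its two fluorines F6 and F8, the terminal alkyne carbon C2 and the inner alkyne carbon C7; at them C9-C2 and C9-C7 form, and C2-C7 drops from a triple to a double bond. At the transition state the labelled atoms bear about as much charge, signs aside, as at the reactant end of the path. Take 100 steps computed alike whose labelled atoms bear about as much charge, signs aside, at the transition state: acetonitrile in the conductor-like model lowers the barrier in 46 of them, leaves it about the same in 36 and raises it in 18; this step is among the 36 with about the same barrier; in SMD acetonitrile lowers this step's barrier.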